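The bonds to be made and broken are read from `C[Si](C)(C)O[C:3]1=[CH:1][C:5](=O)[C@H:2]1C#N>>C[Si](C)(C)O/[C:3]([CH:1]=[C:5]=O)=[CH:2]\C#N`. C5-C2 breaks, and it is the one bond lost in this step; the drawn structures show no bond between atoms that were unbonded in the reactant. C5-C1 rises to a double bond, C3-C2 rises to a double bond, and C1-C3 drops to a single bond. As drawn, from left to right, this step is an electrocyclic ring opening of a cyclobutenone to a vinylketene.

The reactant is a four-membered ring of the carbons C3, C1, C5 and C2, in that order around the ring. Within the ring, C3 and C1 share the one carbon-carbon double bond. C3 bears a trimethylsilyloxy group, attached through its oxygen, and C1 bears one hydrogen. C5 is the carbonyl carbon of the ring, with its oxygen doubly bonded outside the ring. C2 is the one saturated ring carbon: it bears a hydrogen and a cyano group, and the structure as drawn specifies its configuration. The silicon carries three methyl groups, and the drawn structures show these and the cyano group unchanged.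

The product is an open chain. C5 now has two double bonds, one to its oxygen and one to C1, and this ketene unit is attached through C1 to C3. The new double bond joins C3, with its silyloxy group, to C2, with its hydrogen and cyano group, and C2 is no longer a stereocentre. As drawn, the cyano group and the silyloxy oxygen stand on the same side of that double bond.

The geometries come from B3LYP-D3(BJ)/def2-SVP; the barriers, electronic energies in the gas phase, count from the minimum at the reactant end of the path. This step's barrier reads 18.0 kcal/mol at M06-2X/def2-TZVP and 18.7 kcal/mol at ωB97M-V/def2-TZVP, a move by +0.7 kcal/mol. Eight of ten of the 91 steps of its class computed alike show a move between +0.6 kcal/mol and +1.5 kcal/mol, with a median of +0.9 kcal/mol: this step lies inside that span. For a next step of this class computed alike: add the class's median to the barrier at M06-2X/def2-TZVP and allow for 0.6 kcal/mol: so near the sum came to the barrier at ωB97M-V/def2-TZVP in eight of ten or more of these steps. On this step itself 18.0 kcal/mol with the median added gives 18.9 kcal/mol, 0.2 kcal/mol from the 18.7 kcal/mol at ωB97M-V/def2-TZVP: within that allowance.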